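Start with the groups on the reacting atoms in the reaction as drawn: `CC(=O)[C:7]#[N+:6][O-:1].CC(C)(C)[C:4]#[C:9]C>>CC(=O)[c:7]1[n:6][o:1][c:9](C)[c:4]1C(C)(C)C`.

As drawn, from left to right, this step is a 1,3-dipolar cycloaddition of a nitrile oxide to an alkyne.

In the nitrile oxide `CC(=O)[C:7]#[N+:6][O-:1]`, the carbon C7 carries an acetyl group and is triple-bonded to N6, which bears the positive formal charge, and O1, bonded to N6, bears the negative one. The alkyne `C[C:9]#[C:4]C(C)(C)C` has two different ends: C4 carries a tert-butyl group and C9 a methyl group, with the triple bond between them. Neither alkyne carbon bears a hydrogen. Two bonds form: C7-C4 joins the two carbon ends, and O1-C9 joins the oxygen to the methyl-bearing carbon. The product `CC(=O)[c:7]1[n:6][o:1][c:9](C)[c:4]1C(C)(C)C` has a new five-membered ring of O1, N6, C7, C4 and C9, in which C7-N6 and C4-C9 are ring bonds in place of triple bonds. The acetyl and tert-butyl groups now stand on neighbouring ring carbons, the methyl group stands on the ring carbon bonded to oxygen, and the formal charges on N6 and O1 are gone.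

The geometries come from B3LYP-D3(BJ)/def2-SVP; the barriers, electronic energies in the gas phase, count from the complex of the two partners. This step's barrier is 24.8 kcal/mol at M06-2X/def2-TZVP and 21.8 kcal/mol at ωB97M-V/def2-TZVP: it moves by -3.0 kcal/mol. The moves of 37 steps computed alike in its class have the median -2.2 kcal/mol; between -3.4 kcal/mol and -1.4 kcal/mol fall eight of ten moves: this step lies inside that span. The barrier at ωB97M-V/def2-TZVP of a next step computed alike is estimated by its barrier at M06-2X/def2-TZVP with the class's median added, give or take 1.2 kcal/mol: for eight of ten or more of the counted steps the allowance was enough. Left as it stands, this step's 24.8 kcal/mol at M06-2X/def2-TZVP lies 3.0 kcal/mol from its barrier at ωB97M-V/def2-TZVP; the median puts the sum at 22.6 kcal/mol, a distance of 0.8 kcal/mol: within the allowance. This step belongs to the 37 steps counted.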